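Which bonds have to be made, and which only change? The reaction as drawn settles that: `Cc1ccc([C:6](=[O:7])[CH:1]=[C:9]=[O:8])cc1.C[C:3](C(F)(F)F)=[O:10]>>Cc1ccc([C:6]2=[CH:1][C:9](=[O:8])[O:10][C@:3](C)(C(F)(F)F)[O:7]2)cc1`. Two bonds form, O7-C3 and C9-O10. O7-C6 drops to a single bond, C1-C9 drops to a single bond, and C3-O10 drops to a single bond, while C6-C1 rises to a double bond. C3 carries the methyl group and the trifluoromethyl group. The product `Cc1ccc(C2=CC(=O)O[C@](C)(C(F)(F)F)O2)cc1` holds a six-membered ring. The step drawn here, read from left to right, is a [4+2] cycloaddition of an alpha-oxoketene with a carbonyl compound to a 1,3-dioxin-4-one.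

That much can be read from the drawing, and the energy cannot. How high is the saddle point of this step, and what exactly does "how high" mean? Which kind of energy is being quoted, and from which zero is it counted? Those terms have to be fixed ahead of any number: what follows is electronic energy at ωB97M-V/def2-TZVP on geometries from B3LYP-D3(BJ)/def2-SVP in the gas phase wherever nothing else is named, with each barrier counted from the separated molecules. For the bare electronic surface, the calculation gives a barrier of 3.3 kcal/mol in electronic energy above the separated molecules at ωB97M-V/def2-TZVP//B3LYP-D3(BJ)/def2-SVP in the gas phase.

Can that number stand once the vibrations of the nuclei are counted? With zero-point energy, the step has a barrier of 4.8 kcal/mol in electronic energy with zero-point energy above the separated molecules at ωB97M-V/def2-TZVP//B3LYP-D3(BJ)/def2-SVP in the gas phase. Going from electronic energy to electronic energy with zero-point energy at B3LYP-D3(BJ)/def2-SVP in the gas phase raises the barrier, counted from the separated molecules, by 1.5 kcal/mol.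

Enthalpy is the next kind to ask for. In enthalpy, the step shows a barrier of 4.2 kcal/mol in enthalpy above the separated molecules at ωB97M-V/def2-TZVP//B3LYP-D3(BJ)/def2-SVP in the gas phase. Going from electronic energy to enthalpy at B3LYP-D3(BJ)/def2-SVP in the gas phase moves the barrier, counted from the separated molecules, by 0.9 kcal/mol, which counts as about the same.

What happens once the energy in question is a free energy? The harmonic treatment gives a barrier of 18.6 kcal/mol in free energy (harmonic, 1 atm) above the separated molecules at ωB97M-V/def2-TZVP//B3LYP-D3(BJ)/def2-SVP in the gas phase. Going from electronic energy to free energy (harmonic, 1 atm) at B3LYP-D3(BJ)/def2-SVP in the gas phase raises the barrier, counted from the separated molecules, by 15.3 kcal/mol.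

Does the handling of the low modes matter as well? Treated after Grimme, they give a barrier of 19.3 kcal/mol in free energy (low modes after Grimme, 1 atm) above the separated molecules at ωB97M-V/def2-TZVP//B3LYP-D3(BJ)/def2-SVP in the gas phase. Going from electronic energy to free energy (low modes after Grimme, 1 atm) at B3LYP-D3(BJ)/def2-SVP in the gas phase raises the barrier, counted from the separated molecules, by 16.0 kcal/mol.

One choice remains to be examined, and it needs a definition. The standard state of a free energy for dissolved molecules is the fixed reference concentration at which each species is taken to be present. What does the molar standard state give? The harmonic treatment comes to a barrier of 16.7 kcal/mol in free energy (harmonic, 1 M) above the separated molecules at ωB97M-V/def2-TZVP//B3LYP-D3(BJ)/def2-SVP in the gas phase. With the low modes after Grimme, the calculation arrives at a barrier of 17.5 kcal/mol in free energy (low modes after Grimme, 1 M) above the separated molecules at ωB97M-V/def2-TZVP//B3LYP-D3(BJ)/def2-SVP in the gas phase.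

Where, finally, does the step lead? The path ends with a -21.8 kcal/mol reaction energy in electronic energy between the minima at the two ends of the path at B3LYP-D3(BJ)/def2-SVP in the gas phase. It also has a -22.4 kcal/mol reaction energy in electronic energy between the minima at the two ends of the path at ωB97M-V/def2-TZVP//B3LYP-D3(BJ)/def2-SVP in the gas phase.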